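`[Pd+:2]([c:4]1nn(C)cc1C(Nc1cc2oc(=O)cc(C(F)(F)F)c2cc1)=O)(<-[P:3](C(C)C)(C(C)C)C(C)C)<-[OH:6][B-:5]1(OCCO1)[c:1]1ccc(F)cc1`

Beside the metal we find a pyrazolyl ring, held through C4, and a hydroxyl oxygen, O6, that also holds B5. Here is the step: `[Pd+:2]([c:4]1nn(C)cc1C(Nc1cc2oc(=O)cc(C(F)(F)F)c2cc1)=O)(<-[P:3](C(C)C)(C(C)C)C(C)C)<-[OH:6][B-:5]1(OCCO1)[c:1]1ccc(F)cc1>>[Pd:2]([c:1]1ccc(cc1)F)([c:4]1nn(cc1C(=O)Nc1ccc2c(cc(oc2c1)=O)C(F)(F)F)C)(<-[P:3](C(C)C)(C(C)C)C(C)C)<-[OH:6][B:5]1OCCO1`. The neural network potential OrbMol v2 produced structures and energies. Pd2 carries triisopropylphosphine through P3. The pyrazolyl ring carries a methyl group on nitrogen and an amide that leads to a coumarin bearing a trifluoromethyl group. On B5 we read O6, an ethylene glycol ring and a fluorophenyl ring attached through C1. The drawing leaves it out, but C1 bridges B5 and Pd2 from the start. The step is the transmetalation of an aryl boronate to palladium. C1 leaves B5 for Pd2. This is a single step of the cycle, from a complex treated as already formed.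

The forecaster, seeing only the drawing, took the centre as a cationic square-planar palladium whose pre-organisation was already complete, with the ring through Pd2, O6, B5 and C1 in place and no ligand needing to leave. The fluoroaryl ring had only to tilt its pi face and ipso carbon toward the metal while B5 relaxed from tetrahedral toward trigonal planar. A good boronate donor meeting a strong cationic acceptor pointed to a modest barrier, although C1 was moving opposite the strongly donating phosphine and the isopropyl groups crowded the neighbouring aryl groups. The forecaster judged the step clearly downhill, since the charge separation disappeared, a full sigma bond formed between metal and aryl, and a neutral planar boron ester emerged, still weakly held through O6. The saddle point was placed slightly early to central, with the arriving carbon already fairly near the metal and its bond to boron stretched only part of the way.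

Now we open the calculation. The potential stands in for ωB97M-V in def2-TZVPD. Let us walk along the path, keeping the groups on Pd2 in view. At the top C1 stands opposite P3, and O6 opposite C4. At the top Pd2-C1 is 2.16 Å; it is 2.34 Å at the outset and 2.05 Å at the finish. The guess of 2.25 Å for the forming bond at the transition state lay 0.09 Å too long. Next we look at the bond that C1 is leaving. At the outset C1-B5 is 1.64 Å, at the top 2.00 Å. The guess for the breaking bond at the transition state, 1.85 Å, was 0.15 Å too short. Now we turn to B5 and its oxygens. At the top the total of the angles between the oxygens at B5 comes to 342°; it is 325° at the outset and 360° at the finish. B5-O6 runs from 1.56 Å at the outset to 1.46 Å at the top and to 1.39 Å at the finish. Then we check the anchors on the metal. Pd2-O6 is 2.12 Å at the outset and 2.15 Å at the top. Pd2-C4 moves from 1.97 Å through 1.97 Å at the top to 1.96 Å.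

We now put energies on the board. The scale is gas-phase electronic energy, from the starting form, unless said otherwise. The first entry is a barrier of 10.2 kcal/mol in electronic energy. The path started from a single initial conformer. The guess for the barrier in electronic energy, 10.0 kcal/mol, lay 0.2 kcal/mol too low. Beside it we write a barrier of 9.1 kcal/mol in free energy at 298 K, low modes after Grimme, and the board also carries 12.0 kcal/mol in electronic energy for the reverse step. Finally we compare the valleys at each end of the path. The second minimum sits 1.8 kcal/mol below the first in electronic energy. In free energy at 298 K the end lies at -2.5 kcal/mol against the start. For end minus start in electronic energy the forecast was -16.0 kcal/mol, 14.2 kcal/mol too low.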